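`Cc1ccc([C@@:9]2(C)[CH2:2][CH:4]=[N:6]2)cc1>>Cc1ccc(/[C:9](C)=[N:6]\[CH:4]=[CH2:2])cc1`

`CO[C@@:9]1(C)[CH2:2][CH:4]=[N:6]1>>CO/[C:9](C)=[N:6]\[CH:4]=[CH2:2]`

The pair shown is made of two reactions of a single class: from left to right as drawn, a four-electron ring opening of a 1-azetine each time.

The 4-methylphenyl member and the methoxy member both start from the same kind of ring: four atoms, three carbons and one nitrogen, with one carbon-nitrogen double bond in it. Walking round the ring, C9 is bonded to C2, C2 to C4, C4 to N6 by the double bond, and N6 back to C9. C2 is a methylene carbon, and C4 carries one hydrogen. On the right-hand side of each reaction the ring is gone and an open chain stands in its place, with its atoms in the order C2, C4, N6, C9. The bond changes are the same for both members. C2-C9 breaks. C2-C4 rises to a double bond. N6-C9 rises to a double bond. C4-N6 drops to a single bond. The one group that changes is on C9: the 4-methylphenyl member has its 4-methylphenyl group there, bonded through a ring carbon, and the methoxy member has its methoxy group, bonded through oxygen. On the left-hand side, that group sits directly on the ring carbon at one end of C2-C9. On the right-hand side, it sits directly on the carbon of the N6-C9 double bond.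

What is compared throughout is the reaction energy at B3LYP-D3(BJ)/def2-SVP in the gas phase; for both members the reaction energy is taken between the reactant and the product, each at its lowest located minimum, right-hand side less left-hand side; the four numbers rest on the structures optimised at B3LYP-D3(BJ)/def2-SVP, on which the harmonic frequencies are computed at the same level; reaction energies are ranked with their signs, the more negative being the lower, and not ranked at 1.0 kcal/mol or less apart; the conditions behind a free energy are an ideal gas at 1 atm for each molecule, and 298.15 K.

The reaction energies in electronic energy are -10.2 kcal/mol (the 4-methylphenyl member) and -16.1 kcal/mol (the methoxy member), so that the methoxy member lies 5.9 kcal/mol lower.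

The 4-methylphenyl member has a reaction energy of -11.7 kcal/mol in free energy, the methoxy member one of -18.1 kcal/mol; the two differ by 6.4 kcal/mol, with the methoxy member the lower.

Run the methoxy member's reaction forwards and the 4-methylphenyl member's backwards, on paper: the energy of that exchange is the methoxy member's reaction energy less the 4-methylphenyl member's.

The shifts from electronic energy to free energy are -1.5 kcal/mol (the 4-methylphenyl member) and -2.0 kcal/mol (the methoxy member); that takes the difference from -5.9 kcal/mol to -6.4 kcal/mol: a change of 0.5 kcal/mol.

In this class, where 313 pairs of 264 reactions are counted, this change of the kind of energy shifts a reaction energy by 1.5 kcal/mol and the difference within a pair by 0.4 kcal/mol, median sizes; in eight pairs out of ten the difference changes by at most 1.0 kcal/mol; a lower member is named in electronic energy in 232 pairs; in free energy that member stays lower in 198, gives way in none, and the call is too close in 34; that count includes this pair.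

For a pair of the class that was not counted, the difference in free energy can be put equal to the one in electronic energy, a rule that is off by 1.0 kcal/mol or less eight times out of ten; in 198 of the 232 ranked pairs the lower member stays the same; the 0.4 kcal/mol of a difference compares with 1.5 kcal/mol for a reaction energy on its own: at least double; the accuracy of the harmonic treatment is not what these counts test.

This pair: a change of 0.5 kcal/mol in the difference, within the 1.0 kcal/mol that covers eight pairs in ten; the ranking is the same both times: the methoxy member lies lower in electronic energy and in free energy.

How often such an estimate holds was counted on some computed cases of the class; for further cases it may hold less often.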